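`C[C:9](=[CH2:8])[CH-:3][N+:4]#[C:2]c1c(F)c(F)c(F)c(F)c1F>>C[C:9]1=[CH:3][N:4]=[C:2](c2c(F)c(F)c(F)c(F)c2F)[CH2:8]1`

`COC(=O)c1ccc([C:2]#[N+:4][CH-:3][C:9](C)=[CH2:8])cc1>>COC(=O)c1ccc([C:2]2=[N:4][CH:3]=[C:9](C)[CH2:8]2)cc1`

As drawn, from left to right, either reaction is a 1,5-electrocyclisation of a C-vinyl nitrile ylide.

The single change between the two structures is the aryl group on C2: the pentafluorophenyl member carries a benzene ring with fluorine on all five free positions, and the 4-(methoxycarbonyl)phenyl member carries a benzene ring with a methyl ester group para to the bond to C2. The rest of the two reactants is the same. Each holds an open chain of five heavy atoms, running C2, N4, C3, C9, C8. C2 is joined to N4 by a triple bond; N4 carries the formal positive charge, and C3, with one hydrogen, carries the formal negative charge. C3 is bonded to C9, which bears a methyl group and is double-bonded to the terminal methylene carbon C8. In both reactions the two ends of this chain are joined: C2-C8 forms, and no bond breaks. C3-C9 rises to a double bond, C9-C8 drops to a single bond, and the triple bond at C2 is drawn as a double bond in the product. The aryl group sits directly on C2, one of the two atoms of the new bond, and stands outside the ring that closes. Each product is a neutral five-membered ring of C2, N4, C3, C9 and C8, with the aryl group on C2, the methyl group on C9, and C8 as a methylene carbon between them.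

Which barrier is the lower is said only for gaps over 1.0 kcal/mol; each structure is the one optimised at B3LYP-D3(BJ)/def2-SVP, whatever the level of its energy; the numbers compared are electronic energies in the gas phase; a barrier means, for both members, the height above the reactant at its lowest located minimum.

At B3LYP-D3(BJ)/def2-SVP, the pentafluorophenyl member has a barrier of 14.2 kcal/mol and the 4-(methoxycarbonyl)phenyl member one of 12.6 kcal/mol; the 4-(methoxycarbonyl)phenyl member's is the lower by 1.6 kcal/mol.

The pentafluorophenyl member comes to a barrier of 13.1 kcal/mol at B3LYP-D3(BJ)/def2-TZVP, the 4-(methoxycarbonyl)phenyl member to one of 12.2 kcal/mol: 0.9 kcal/mol apart, and so too close to call.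

The pentafluorophenyl member's barrier moves by -1.1 kcal/mol from B3LYP-D3(BJ)/def2-SVP to B3LYP-D3(BJ)/def2-TZVP, the 4-(methoxycarbonyl)phenyl member's by -0.4 kcal/mol; the gap, the 4-(methoxycarbonyl)phenyl member's barrier less the pentafluorophenyl member's, goes from -1.6 kcal/mol to -0.9 kcal/mol: a move of 0.7 kcal/mol.

For the 112 pairs counted in this class, which 98 reactions make up, the same change of level moves a barrier by 0.5 kcal/mol in the median and a pair's gap by 0.2 kcal/mol, sizes without sign; eight of ten gaps move by 0.5 kcal/mol or less; 57 of the pairs have a gap that is called at B3LYP-D3(BJ)/def2-SVP: at B3LYP-D3(BJ)/def2-TZVP the order is kept in 51 of these, turned round in none and too close to call in 6; this pair is among those counted.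

With a further pair of the class in view, the estimate of the gap at B3LYP-D3(BJ)/def2-TZVP is the gap at B3LYP-D3(BJ)/def2-SVP, to within 0.5 kcal/mol in eight cases of ten; a barrier by itself moves by 0.5 kcal/mol in the median, at least twice as far as a gap (0.2 kcal/mol); these numbers are on the change of level alone, not on how true either level is.

Worked on this pair: a move of 0.7 kcal/mol, beyond the allowance of 0.5 kcal/mol; the order of the two is called at B3LYP-D3(BJ)/def2-SVP and too close to call at B3LYP-D3(BJ)/def2-TZVP.

How often such an estimate holds was counted on some computed cases of the class; for further cases it may hold less often.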